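`[CH:9]#[N+:1][CH2-:4].O=[N+]([O-])[C:3]1=[CH:7]CCCC1`

Let us look at what sits on the reacting atoms before anything moves. C3 carries the nitro group and a double bond to C7, and C7 carries one hydrogen. The ring around that double bond has six members. In the other molecule, C9 carries one hydrogen and a triple bond to N1, which holds a formal positive charge. N1 is joined to C4, a methylene end with a formal negative charge.

On the board, the whole step is `[CH:9]#[N+:1][CH2-:4].O=[N+]([O-])[C:3]1=[CH:7]CCCC1>>O=[N+]([O-])[C@@:3]12CCCC[C@@H:7]1[CH:9]=[N:1][CH2:4]2`.

As drawn, from left to right, this step is a 1,3-dipolar cycloaddition of a nitrile ylide to an alkene.

C9-C7 forms, C4-C3 forms, C7-C3 drops to a single bond, and C9-N1 drops from a triple to a double bond. The product has a new five-membered ring fused to the six-membered one.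

How high should the climb be? The forecaster reasoned that this dipole was unstabilized and highly reactive, so the barrier should be low. It reasoned that the nitro group would make C7 the electrophilic site. The forecaster judged that C4 attacking C3 ran against that polarity (probably a mistake, since the more nucleophilic end of a simple nitrile ylide is usually the nitrile carbon, here C9), and that this pairing would cost something extra. The fully substituted nitro-bearing carbon should add a further cost. The forecaster reasoned that the dipole was very energy-rich, so the reaction should be strongly downhill. The fused frame would trim that release slightly.

Now we need a convention: here the level is ωB97M-V/def2-TZVP//B3LYP-D3(BJ)/def2-SVP in the gas phase, energies are told in electronic energy and a barrier is measured from the separated molecules, save where something else is named. For the climb itself, the calculation has a 4.2 kcal/mol barrier above the separated molecules, in electronic energy at ωB97M-V/def2-TZVP//B3LYP-D3(BJ)/def2-SVP in the gas phase.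

The blind forecast of 7.0 kcal/mol for the barrier in electronic energy above the separated molecules at ωB97M-V/def2-TZVP//B3LYP-D3(BJ)/def2-SVP in the gas phase came out 2.8 kcal/mol too high.

We keep the same saddle point and change the kind of energy. Zero-point energy brings us to a 5.7 kcal/mol barrier above the separated molecules, in electronic energy with zero-point energy at ωB97M-V/def2-TZVP//B3LYP-D3(BJ)/def2-SVP in the gas phase. Enthalpy is the next stop, with a 5.1 kcal/mol barrier above the separated molecules, in enthalpy at ωB97M-V/def2-TZVP//B3LYP-D3(BJ)/def2-SVP in the gas phase. Free energy puts on the board a 17.7 kcal/mol barrier above the separated molecules, in free energy (harmonic, 1 atm) at ωB97M-V/def2-TZVP//B3LYP-D3(BJ)/def2-SVP in the gas phase. The low modes get their own treatment in an 18.0 kcal/mol barrier above the separated molecules, in free energy (low modes after Grimme, 1 atm) at ωB97M-V/def2-TZVP//B3LYP-D3(BJ)/def2-SVP in the gas phase.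

The standard state of a dissolved species is the reference concentration at which its free energy is counted, here a molar one in place of a gas pressure. On that footing we write a 15.8 kcal/mol barrier above the separated molecules, in free energy (harmonic, 1 M) at ωB97M-V/def2-TZVP//B3LYP-D3(BJ)/def2-SVP in the gas phase. The Grimme treatment of the low modes leaves us with a 16.1 kcal/mol barrier above the separated molecules, in free energy (low modes after Grimme, 1 M) at ωB97M-V/def2-TZVP//B3LYP-D3(BJ)/def2-SVP in the gas phase.

Where does the count start? The two partners can meet in a complex, and that minimum is a zero of its own. From there the calculation has a 10.1 kcal/mol barrier above the complex of the two partners, in electronic energy at ωB97M-V/def2-TZVP//B3LYP-D3(BJ)/def2-SVP in the gas phase. In free energy, we write a 13.4 kcal/mol barrier above the complex of the two partners, in free energy (harmonic, 1 M) at ωB97M-V/def2-TZVP//B3LYP-D3(BJ)/def2-SVP in the gas phase.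

How far apart do the two zeros lie? Counted from the complex of the two partners the barrier in electronic energy at B3LYP-D3(BJ)/def2-SVP in the gas phase is 7.2 kcal/mol higher than counted from the separated molecules. The depth of the complex is no sharp number here: in a double-zeta basis close partners borrow each other's basis functions, and that lowers both the complex and the transition state by a few kcal/mol against the separated molecules.

Now to where the step leads. The path ends at a reaction energy of -59.9 kcal/mol between the minima at the two ends of the path, in electronic energy at B3LYP-D3(BJ)/def2-SVP in the gas phase. We also note a reaction energy of -68.2 kcal/mol between the minima at the two ends of the path, in electronic energy at ωB97M-V/def2-TZVP//B3LYP-D3(BJ)/def2-SVP in the gas phase. The calculation closes on a reaction energy of -75.0 kcal/mol between the separate, relaxed molecules of the two sides, in electronic energy at ωB97M-V/def2-TZVP//B3LYP-D3(BJ)/def2-SVP in the gas phase.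

The blind forecast of -58.0 kcal/mol for the reaction energy in electronic energy between the separate, relaxed molecules of the two sides at ωB97M-V/def2-TZVP//B3LYP-D3(BJ)/def2-SVP in the gas phase came out 17.0 kcal/mol too high.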